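`Clc1ccccc1[C:7]1=[CH:4][CH2:5][S:6][CH:8]=[CH:3]1`

Start with what sits around the sulfur ring, since that is what I would look at before making it. Six atoms make up the ring as drawn. Sulfur S6 has the methylene carbon C5 on one side and C8 on the other. C8 carries one hydrogen, as do its neighbour C3 and C4, which stands next to the methylene carbon. C7 is the one ring carbon with a substituent: an aryl ring with chlorine on the position next to the point of attachment. C4-C7 and C3-C8 are the two double bonds of the ring.

The step as drawn is `Clc1ccccc1[C:7]1=[CH:4][CH2:5][S:6][CH:8]=[CH:3]1>>Clc1ccccc1/[C:7]([CH:4]=[CH2:5])=[CH:3]/[CH:8]=[S:6]`.

As drawn, from left to right, this step is a six-electron ring opening of a 2H-thiopyran, in which the bond from sulfur to the saturated ring carbon breaks, to an open-chain thiocarbonyl compound with a cis middle double bond.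

Reading across the arrow, S6-C5 breaks. C4-C7 and C3-C8 each drop to a single bond, while S6-C8, C5-C4 and C7-C3 each rise to a double bond. The aryl group stays on C7, which becomes the branch point of the chain.

For anyone planning around this ring, the questions are plain. How high is the barrier to this opening? And how far does that number differ when the same structures are scored at other levels?

The saddle point and the minima on both sides were optimised once, at B3LYP-D3(BJ)/def2-SVP, and every other level is a single point on those structures. The level is B3LYP-D3(BJ)/def2-SVP in the gas phase, the energies are given in electronic energy and a barrier is counted from the reactant at its lowest located minimum, unless something else is named.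

The nearest name comes first: from B3LYP-D3(BJ)/def2-SVP to B3LYP/def2-SVP//B3LYP-D3(BJ)/def2-SVP the barrier, counted from the reactant at its lowest located minimum, moves by 0.2 kcal/mol: the two values count as about the same; both barriers are in electronic energy in the gas phase. Next is a second functional on the same basis set: from B3LYP-D3(BJ)/def2-SVP to PBE0-D3(BJ)/def2-SVP//B3LYP-D3(BJ)/def2-SVP the barrier, counted from the reactant at its lowest located minimum, rises by 4.5 kcal/mol; both barriers are in electronic energy in the gas phase. A third functional on that basis set follows: from B3LYP-D3(BJ)/def2-SVP to ωB97X-D/def2-SVP//B3LYP-D3(BJ)/def2-SVP the barrier, counted from the reactant at its lowest located minimum, rises by 6.5 kcal/mol; both barriers are in electronic energy in the gas phase. The third functional also has two further single points, each with another basis set. For one of them, from B3LYP-D3(BJ)/def2-SVP to ωB97X-D/def2-TZVP//B3LYP-D3(BJ)/def2-SVP the barrier, counted from the reactant at its lowest located minimum, rises by 7.5 kcal/mol; both barriers are in electronic energy in the gas phase. For the other, from B3LYP-D3(BJ)/def2-SVP to ωB97X-D/6-311+G(d,p)//B3LYP-D3(BJ)/def2-SVP the barrier, counted from the reactant at its lowest located minimum, rises by 6.1 kcal/mol; both barriers are in electronic energy in the gas phase.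

Now the barriers themselves, in the same order. The starting point is a barrier that comes to 23.9 kcal/mol above the reactant at its lowest located minimum, in electronic energy at B3LYP-D3(BJ)/def2-SVP in the gas phase. Next stands a barrier that comes to 24.1 kcal/mol above the reactant at its lowest located minimum, in electronic energy at B3LYP/def2-SVP//B3LYP-D3(BJ)/def2-SVP in the gas phase. The second functional brings a barrier that comes to 28.4 kcal/mol above the reactant at its lowest located minimum, in electronic energy at PBE0-D3(BJ)/def2-SVP//B3LYP-D3(BJ)/def2-SVP in the gas phase. Then comes a barrier that comes to 30.4 kcal/mol above the reactant at its lowest located minimum, in electronic energy at ωB97X-D/def2-SVP//B3LYP-D3(BJ)/def2-SVP in the gas phase. After it stands a barrier that comes to 31.4 kcal/mol above the reactant at its lowest located minimum, in electronic energy at ωB97X-D/def2-TZVP//B3LYP-D3(BJ)/def2-SVP in the gas phase. The sequence closes with a barrier that comes to 30.0 kcal/mol above the reactant at its lowest located minimum, in electronic energy at ωB97X-D/6-311+G(d,p)//B3LYP-D3(BJ)/def2-SVP in the gas phase.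

The other end of the path is the open-chain product. What energy separates it from the ring? The starting point here is a 14.1 kcal/mol reaction energy between the reactant and the product, each at its lowest located minimum, in electronic energy at B3LYP-D3(BJ)/def2-SVP in the gas phase. Next stands a 13.0 kcal/mol reaction energy between the reactant and the product, each at its lowest located minimum, in electronic energy at B3LYP/def2-SVP//B3LYP-D3(BJ)/def2-SVP in the gas phase. The second functional brings a 19.4 kcal/mol reaction energy between the reactant and the product, each at its lowest located minimum, in electronic energy at PBE0-D3(BJ)/def2-SVP//B3LYP-D3(BJ)/def2-SVP in the gas phase. Then comes an 18.2 kcal/mol reaction energy between the reactant and the product, each at its lowest located minimum, in electronic energy at ωB97X-D/def2-SVP//B3LYP-D3(BJ)/def2-SVP in the gas phase. After it stands an 18.0 kcal/mol reaction energy between the reactant and the product, each at its lowest located minimum, in electronic energy at ωB97X-D/def2-TZVP//B3LYP-D3(BJ)/def2-SVP in the gas phase. The sequence closes with a 16.6 kcal/mol reaction energy between the reactant and the product, each at its lowest located minimum, in electronic energy at ωB97X-D/6-311+G(d,p)//B3LYP-D3(BJ)/def2-SVP in the gas phase.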